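The ring alkene `CC(C)[C:7]1=[CH:4]CCC1` carries an isopropyl group on C7 and a single hydrogen on C4, and these two carbons are joined by the ring double bond. Its partner `[CH:2]#[N+:5][S-:6]` is a chain of three heavy atoms, C2, N5 and S6, with a triple bond between C2 and N5, a formal positive charge on N5 and a formal negative charge on S6. C2 carries nothing but one hydrogen, so no substituent stands on the carbon end of that chain. The reaction as drawn is `[CH:2]#[N+:5][S-:6].CC(C)[C:7]1=[CH:4]CCC1>>CC(C)[C@@:7]12CCC[C@@H:4]1[CH:2]=[N:5][S:6]2`.

The two alkene carbons differ in their surroundings: C7 has three carbon neighbours, whereas C4 has two and a hydrogen. The rest of the carbocycle consists of three methylene groups, and these, like the isopropyl group, stay intact in the drawn product. Two bonds form in this step. C2-C4 joins the carbon end of the chain to the alkene carbon that bears the hydrogen, and S6-C7 joins the sulfur end to the alkene carbon that bears the isopropyl group. C4-C7 drops to a single bond, and C2-N5 drops to a double bond. The formal charges on N5 and S6 are absent from the drawn product, where N5 stands uncharged between C2 and S6. The drawn product has two five-membered rings sharing one bond: the original carbocycle and a new ring holding one nitrogen and one sulfur. C7 ends with four non-hydrogen neighbours, namely the isopropyl group, a ring methylene, C4 and S6, while C4 keeps its hydrogen. Both carbons are stereocentres as drawn. The question that remains is how high the saddle point lies between the complex of the two partners and this product.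

No structure was relaxed in a solvent: each number there rests on single points at the gas-phase geometries and is set against the gas phase; energies are electronic, at B3LYP-D3(BJ)/def2-SVP, the barrier counted from the complex of the two partners; 0.5 kcal/mol or less counts as about the same. The calculation gives this step a barrier of 10.2 kcal/mol in the gas phase. Acetonitrile raises the barrier by 0.7 kcal/mol in the conductor-like model and raises it by 1.5 kcal/mol in SMD. Toluene raises the barrier by 0.4 kcal/mol in the conductor-like model and raises it by 1.1 kcal/mol in SMD: the first counts as about the same as in the gas phase. Between the two solvents in the conductor-like model the barrier differs by 0.3 kcal/mol, which counts as about the same. The charges are IAO charges. The labelled atoms are, as drawn, C2, N5 and S6 of the three-atom chain and C4 and C7 of the ring alkene; at them C2-C4 and S6-C7 form, C2-N5 drops to a double bond and C4-C7 drops to a single bond. At the transition state the labelled atoms bear about as much charge, signs aside, as at the reactant end of the path. In every 100 steps computed alike whose labelled atoms bear about as much charge, signs aside, at the transition state, acetonitrile in the conductor-like model lowers the barrier in 46, raises it in 18 and leaves it about the same in 36: this step belongs to the 18 with the higher barrier; in SMD acetonitrile raises this step's barrier.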